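`N#Cc1cccc([C@H:9]2[CH:8]=[CH:7][CH2:2][S@@:1](=O)[O:3]2)c1`

The ring to watch holds six atoms, S1, C2, C7, C8, C9 and O3, and it stands closed on the left of this reaction: `N#Cc1cccc([C@H:9]2[CH:8]=[CH:7][CH2:2][S@@:1](=O)[O:3]2)c1>>N#Cc1cccc(/[CH:9]=[CH:8]\[CH:7]=[CH2:2])c1.O=[S:1]=[O:3]`. The step drawn here, read from left to right, is a retro-hetero-Diels-Alder loss of sulfur dioxide from a sultine to a diene.

Go round the ring of the sultine `N#Cc1cccc([C@H:9]2[CH:8]=[CH:7][CH2:2][S@@:1](=O)[O:3]2)c1` one atom at a time. S1 is bonded to C2 and to O3, and it also carries a second oxygen, doubly bonded, outside the ring and without a label. C2 is a methylene carbon with nothing on it but its two hydrogens, and it stands between S1 and C7. C7 and C8 each carry one hydrogen and share the one carbon-carbon double bond of the ring. C9 stands next to C8, is bonded to O3, and carries one hydrogen and an aryl ring. That aryl ring is a benzene ring with a cyano group meta to the ring carbon bonded to C9. It is the only substituent on the carbon part of the ring. S1 and C9 are both stereocentres as drawn.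

On the right stand two molecules, the diene `[CH2:2]=[CH:7]/[CH:8]=[CH:9]\c1cccc(C#N)c1` and sulfur dioxide `O=[S:1]=[O:3]`. No bond forms between atoms that were unbonded on the left. Two bonds break, C2-S1 and C9-O3, and these are the two links between the sulfur unit and the chain of four carbons C2, C7, C8 and C9. Four other bonds change their order. C2-C7 rises to a double bond. C8-C9 rises to a double bond. C7-C8 drops to a single bond. O3-S1 rises to a double bond, so S1 ends up with two doubly bonded oxygens.

In the diene, C2 is now a methylene end and C9 is the other end, still bearing its hydrogen and the aryl ring with its cyano group. The double bond C8-C9 is drawn cis, with the aryl ring and C7 on the same side. Neither stereocentre remains on the right. At the saddle point the reacting atoms form a ring of six atoms, and the shape is exo.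

Counted from the minimum at the reactant end of the path, the energies are electronic, at B3LYP-D3(BJ)/def2-SVP in the gas phase; how far a bond has come is measured by the share made of its change in Wiberg bond order from end to end of the path. This step's barrier is 18.4 kcal/mol and its reaction energy +5.8 kcal/mol. The saddle point has C2-S1 at 2.27 Å (bond order 0.44) and C9-O3 at 1.99 Å (bond order 0.38). The 134 steps of its class, computed alike, have a median of 55% for how far the two breaking bonds have come at the saddle point, and eight of ten lie between 52% and 57%; here it is 54% on the mean: this step lies inside that span. Up to a reaction energy of +6.8 kcal/mol, their median, these steps make up the less uphill half, with saddle points at a median of 54%; the other half at 56%: in this class the bonds have come less far at the saddle points of the less uphill steps; this step is of the less uphill half. Three classes computed alike, in the order of their median reaction energies, each with that median and with the median of how far the bonds have come at its saddle points: 156 steps of the kind a 1,3-dipolar cycloaddition of an azide to an alkyne: -66.5 kcal/mol, 22%; 185 steps of the kind a 4 pi electrocyclic ring closure of a pentadienyl cation: -20.9 kcal/mol, 29%; this step's own class, 134 steps: +6.8 kcal/mol, 55%. Within 3 points of the median of this step's class: there lie eight of ten or more of its steps, and so much a next step of the class has to allow for; less far the less uphill that next step is.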